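In `COc1ccccc1-[n:3]1[n:9][c:5](C)[o:2][c:1]1=O>>COc1ccccc1[N-:3][N+:9]#[C:5]C.O=[C:1]=[O:2]` the bonds that have to be broken are C5-O2 and N3-C1, and the bonds that have to gain order are C5-N9 and C1-O2. As drawn, from left to right, this step is a loss of carbon dioxide from a 1,3,4-oxadiazol-2(3H)-one to a nitrile imine.

The reactant is built on a five-membered ring, and its atoms run N3, N9, C5, O2, C1 and back to N3. The ring therefore holds two adjacent nitrogens, one oxygen and two carbons. C1 is the carbonyl carbon: it carries an oxygen outside the ring, which bears no label, and it is bonded to O2 on one side and to N3 on the other. C5 carries the methyl group, has a single bond to O2 and is drawn with a double bond to N9. N9 carries no substituent. N3 has three neighbours: N9, C1 and a carbon of the phenyl ring. That phenyl ring has a methoxy group on the carbon next to the one bonded to N3, and no bond of the aryl group or of the methoxy group changes in this reaction.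

Two cuts open the ring. C5-O2 breaks, and O2 stays on C1. N3-C1 breaks, and C1 stays with its two oxygens. C1-O2 rises to a double bond, and C1 now has a double bond to each oxygen in the carbon dioxide `O=C=O`. The other product, `C[C:5]#[N+:9][N-:3]c1ccccc1OC`, is an open chain. What is new in it is the triple bond of C5-N9, a formal positive charge on N9 and a formal negative charge on N3. The link between N3 and N9 is drawn as a single line on both sides of the arrow, so the drawn structures show no change there.

Counted from the reactant at its lowest located minimum; in this class one molecule passes through the saddle point; all at B3LYP-D3(BJ)/def2-SVP, geometries and harmonic frequencies too, as an ideal gas at 298.15 K and 1 atm. From electronic to Gibbs free energy a barrier adds three changes: zero-point energy, thermal enthalpy, and entropy times minus the temperature. This reaction's barrier: 52.2 kcal/mol in electronic energy, 47.6 kcal/mol in free energy; the correction is -4.6 kcal/mol. The entropy term alone comes to -2.1 kcal/mol: a single molecule keeps its translation and nearly all its rotation on the way to the saddle point. 83 reactions of the class are counted: their median correction is -5.0 kcal/mol, and four of five run from -5.7 kcal/mol to -4.2 kcal/mol; here it lies inside that range. Among these reactions a correction of -5.0 kcal/mol brought the electronic barrier to the one in free energy, within a margin of 0.8 kcal/mol, in at least four cases in five. Here: 52.2 kcal/mol less 5.0 kcal/mol leaves 47.2 kcal/mol, against 47.6 kcal/mol computed: 0.4 kcal/mol apart, inside the margin.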